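In `Fc1cccc([N+:1](=[CH2:9])[CH-:6]/[CH:3]=[CH:2]\[CH3:4])c1>>Fc1cccc([N:1]([CH3:9])/[CH:6]=[CH:3]\[CH:2]=[CH2:4])c1`, N1 carries a fluorophenyl ring, with the fluorine meta to N1, and is bonded to the methylene carbon C9 and to C6, while the methyl carbon C4 sits on C2, at the far end of the vinyl unit.

As drawn, from left to right, this step is a [1,6] shift of hydrogen from a methyl group, cis to the dipole on the far carbon of the vinyl group, to the methylene end of a vinyl azomethine ylide, giving an N-methyl-1-aminodiene.

The reactant `[CH2:9]=[N+:1]([CH-:6]/[CH:3]=[CH:2]\[CH3:4])c1cccc(F)c1` is drawn with a formal positive charge on N1, which holds a double bond to C9, and a formal negative charge on C6, which bears one hydrogen. C6 is bonded to C3, and a double bond joins C3 to C2. Among the three hydrogens of C4 is H4, the one that moves. The product `[CH2:4]=[CH:2]/[CH:3]=[CH:6]\[N:1]([CH3:9])c1cccc(F)c1` is a neutral aminodiene, in which N1 holds the aryl ring, the methyl group built on C9 and the diene chain through C6. H4 passes from C4 to C9: H4-C9 is the new bond, and H4-C4 is lost. The methylene end C9 becomes a methyl carbon, and C4 becomes a terminal methylene carbon. N1-C9 drops to a single bond, and C2-C3 drops to a single bond. C4-C2 rises to a double bond, and C3-C6 rises to a double bond. The two formal charges of the reactant are gone on the product side.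

The two levels differ in how the energy is computed, not in the structures: the geometries are those of B3LYP-D3(BJ)/def2-SVP; by reaction energy is meant the difference between the reactant and the product, each at its lowest located minimum; all energies are electronic energies in the gas phase. This step's reaction energy is -29.6 kcal/mol at M06-2X/def2-TZVP and -30.6 kcal/mol at ωB97M-V/def2-TZVP; the shift is -1.0 kcal/mol. Over 127 counted steps of this class, the median shift is -1.7 kcal/mol and eight of ten fall between -2.6 kcal/mol and -1.0 kcal/mol; this step, not one of those counted, lies at the upper end of that span. For a further step in this class, take 1.7 kcal/mol off the value at M06-2X/def2-TZVP, and the result estimates that step's reaction energy at ωB97M-V/def2-TZVP, allowing 0.9 kcal/mol (how far that span reaches from its median); the margin tells how well the one level can stand in for the other in this class, not how accurate either is; the margin, 0.9 kcal/mol, is more than half of the median's 1.7 kcal/mol: the rule tells which way the reaction energy shifts rather than by how much. This step by the rule: -29.6 kcal/mol less 1.7 kcal/mol comes to -31.3 kcal/mol; the calculation at ωB97M-V/def2-TZVP has -30.6 kcal/mol; the difference, 0.7 kcal/mol, is inside the margin; without the median shift the two values lie 1.0 kcal/mol apart.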